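Two groups flank the reacting atoms in `Fc1cccc(/[CH:3]=[CH:4]/[CH2:1][O:5][C:2](C(Cl)(Cl)Cl)=[NH:7])c1>>Fc1cccc([C@@H:3]([NH:7][C:2](C(Cl)(Cl)Cl)=[O:5])[CH:4]=[CH2:1])c1`: a trichloromethyl group sits on C2 and a meta-fluorophenyl ring sits on C3. The fluorine of that ring stands meta to the ring carbon bonded to C3. As drawn, from left to right, this step is a [3,3]-sigmatropic rearrangement of an allylic imidate to an amide (the Overman type). The reactant, `[NH:7]=[C:2]([O:5][CH2:1]/[CH:4]=[CH:3]/c1cccc(F)c1)C(Cl)(Cl)Cl`, is an imidate whose C2 carries a double bond to N7 and a single bond to O5, and N7 bears one hydrogen. O5 is joined to C1, a methylene carbon, and C1 is joined to C4. C4 and C3 share a carbon-carbon double bond, drawn trans, and each of these two carbons bears one hydrogen. The reactant has no stereocentre. The product, `[CH2:1]=[CH:4][C@H:3]([NH:7][C:2](=[O:5])C(Cl)(Cl)Cl)c1cccc(F)c1`, is an amide whose nitrogen, N7, is joined to C3, and a vinyl group with C1 as its methylene end also stands on C3. C3 is a stereocentre, drawn as one enantiomer, and its four different substituents are hydrogen, the meta-fluorophenyl ring, N7 and C4. O5 is the carbonyl oxygen of the amide. On the product side, N7-C3 is the new bond, joining the nitrogen to the ring-bearing carbon, and O5-C1 is gone. C2-O5 rises to a double bond and N7-C2 drops to a single bond. C1-C4 rises to a double bond and C4-C3 drops to a single bond. By reaction energy is meant the difference between the reactant and the product, each at its lowest located minimum; the comparison is of electronic energies in the gas phase; the two levels differ in how the energy is computed, not in the structures: the geometries are those of B3LYP-D3(BJ)/def2-SVP. This step's reaction energy reads -15.8 kcal/mol at B3LYP-D3(BJ)/def2-SVP and -14.0 kcal/mol at B3LYP-D3(BJ)/def2-TZVP; the shift is +1.8 kcal/mol. Among the 279 steps counted for this class, the same change of level shifts the reaction energy by +1.6 kcal/mol in the median, by +0.6 kcal/mol to +2.5 kcal/mol in eight of ten; this step, one of those counted, lies inside that span. On a further step of the class, its reaction energy at B3LYP-D3(BJ)/def2-SVP plus 1.6 kcal/mol stands for the one at B3LYP-D3(BJ)/def2-TZVP; 1.0 kcal/mol is the margin (how far that span reaches from its median); such a margin covers the move from one level to the other and says nothing of the error left at the second. Applied to this step, the rule turns -15.8 kcal/mol into -14.2 kcal/mol (plus 1.6 kcal/mol), where B3LYP-D3(BJ)/def2-TZVP gives -14.0 kcal/mol; the difference, 0.2 kcal/mol, is inside the margin.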